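Before trusting any energy, look at what is drawn: `CC(=O)Oc1ccc([C:9]#[N+:6][S-:1])cc1.[CH2:5]=[CH2:4]>>CC(=O)Oc1ccc([C:9]2=[N:6][S:1][CH2:4][CH2:5]2)cc1`. What sits on the reacting atoms? C9 carries a benzene ring, and the ring carbon opposite that attachment holds the oxygen of an acetate ester. C9 is triply bonded to N6, which bears the positive formal charge, and N6 is joined to S1, which bears the negative one. The partner is ethylene, so C4 and C5 are methylene ends with no group on them.

What has to change? C9-C5 forms and S1-C4 forms, so a five-membered ring closes in the product. C5-C4 drops to a single bond, and C9-N6, triple on the left, is drawn double on the right. The step drawn here, read from left to right, is a 1,3-dipolar cycloaddition of a nitrile sulfide to an alkene.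

The saddle point and the minima on both sides were optimised at B3LYP-D3(BJ)/def2-SVP, and each other level here is a single point on those geometries. Two questions stay open. What does each other level do to the barrier of this step? And what barrier does each level give? The convention comes first: what follows is electronic energy at B3LYP-D3(BJ)/def2-SVP in the gas phase wherever nothing else is named, with each barrier counted from the separated molecules.

Begin with the level whose name stands nearest to the geometry's own. Set against B3LYP-D3(BJ)/def2-SVP, B3LYP/6-31G(d)//B3LYP-D3(BJ)/def2-SVP raises the barrier, counted from the separated molecules, by 6.7 kcal/mol, both in electronic energy in the gas phase. What of the pair that share a functional and differ in basis set? Set against B3LYP-D3(BJ)/def2-SVP, PBE0-D3(BJ)/def2-SVP//B3LYP-D3(BJ)/def2-SVP moves the barrier, counted from the separated molecules, by 0.8 kcal/mol, which counts as about the same, both in electronic energy in the gas phase. Set against B3LYP-D3(BJ)/def2-SVP, PBE0-D3(BJ)/def2-TZVP//B3LYP-D3(BJ)/def2-SVP moves the barrier, counted from the separated molecules, by 0.7 kcal/mol, which counts as about the same, both in electronic energy in the gas phase. Two levels remain to be checked. Set against B3LYP-D3(BJ)/def2-SVP, ωB97M-V/def2-TZVP//B3LYP-D3(BJ)/def2-SVP raises the barrier, counted from the separated molecules, by 4.2 kcal/mol, both in electronic energy in the gas phase. Set against B3LYP-D3(BJ)/def2-SVP, ωB97X-D/6-311+G(d,p)//B3LYP-D3(BJ)/def2-SVP raises the barrier, counted from the separated molecules, by 5.1 kcal/mol, both in electronic energy in the gas phase.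

Those are differences, and a sceptic wants the barriers themselves. How high does this saddle point stand at each level? With the saddle point and the minima on both sides kept as optimised at B3LYP-D3(BJ)/def2-SVP, the barrier in electronic energy above the separated molecules in the gas phase comes to 3.9 kcal/mol at B3LYP-D3(BJ)/def2-SVP, 10.6 kcal/mol at B3LYP/6-31G(d), 3.1 kcal/mol at PBE0-D3(BJ)/def2-SVP, 4.6 kcal/mol at PBE0-D3(BJ)/def2-TZVP, 8.1 kcal/mol at ωB97M-V/def2-TZVP and 8.9 kcal/mol at ωB97X-D/6-311+G(d,p).

What about the other end of the path, the energy between the separated molecules and the product? The calculation gives a reaction energy in electronic energy between the separate, relaxed molecules of the two sides at B3LYP-D3(BJ)/def2-SVP in the gas phase that comes to -45.8 kcal/mol, and beside it stands a reaction energy in electronic energy between the separate, relaxed molecules of the two sides at B3LYP/6-31G(d)//B3LYP-D3(BJ)/def2-SVP in the gas phase that comes to -40.5 kcal/mol. The next pair is a reaction energy in electronic energy between the separate, relaxed molecules of the two sides at PBE0-D3(BJ)/def2-SVP//B3LYP-D3(BJ)/def2-SVP in the gas phase that comes to -55.3 kcal/mol and a reaction energy in electronic energy between the separate, relaxed molecules of the two sides at PBE0-D3(BJ)/def2-TZVP//B3LYP-D3(BJ)/def2-SVP in the gas phase that comes to -54.1 kcal/mol. The remaining two are a reaction energy in electronic energy between the separate, relaxed molecules of the two sides at ωB97M-V/def2-TZVP//B3LYP-D3(BJ)/def2-SVP in the gas phase that comes to -53.2 kcal/mol and a reaction energy in electronic energy between the separate, relaxed molecules of the two sides at ωB97X-D/6-311+G(d,p)//B3LYP-D3(BJ)/def2-SVP in the gas phase that comes to -50.6 kcal/mol.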